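In `N#Cc1cccc(/[CH:9]=[CH:2]\[O:7][CH2:6][C:8]#[CH:4])c1>>N#Cc1cccc([C@@H:9]([CH:4]=[C:8]=[CH2:6])[CH:2]=[O:7])c1` one bond has to be made, C9-C4, and one has to be broken, O7-C6. The step drawn here, read from left to right, is a propargyl Claisen-type [3,3]-sigmatropic rearrangement to an allene.

The reactant is an enol ether whose oxygen, O7, stands between two carbon chains. On one side O7 is bonded to C2, a vinylic carbon of the C9-C2 double bond. C2 bears one hydrogen, and C9 bears one hydrogen and a benzene ring with a cyano group in the meta position to C9. As drawn, that ring on C9 and O7 on C2 stand cis across the double bond. On its other side O7 is bonded to C6, a methylene carbon, and C6 is joined to C8, the inner carbon of a terminal alkyne. C8 carries no hydrogen, and C4, the end of the alkyne, carries one. C9 and C4, the two atoms to be joined, are the ends of an open chain of six atoms: C9, C2, O7, C6, C8, C4. At the saddle point the reacting atoms form a ring of six atoms.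

Beyond the two bonds named, four bonds change in order. C2-O7 rises to a double bond, and C6-C8 rises to a double bond. C9-C2 drops to a single bond, and the C8-C4 triple bond becomes a double bond. The benzene ring and the cyano group hold no bond that changes.

The product `[CH2:6]=[C:8]=[CH:4][C@@H:9]([CH:2]=[O:7])c1cccc(C#N)c1` carries an aldehyde, with O7 doubly bonded to C2, and a terminal allene running from C4 through C8 to the methylene carbon C6. C9 is now a stereocentre, drawn with one configuration, and bears a hydrogen, the cyanophenyl ring, the aldehyde carbon C2 and the allene end C4.

The geometries come from B3LYP-D3(BJ)/def2-SVP; the barriers, electronic energies in the gas phase, count from the reactant at its lowest located minimum. -1.1 kcal/mol: by so much this step's barrier moves from B3LYP-D3(BJ)/def2-SVP, 28.0 kcal/mol, to B3LYP-D3(BJ)/def2-TZVP, 26.9 kcal/mol. The 177 steps of its class computed alike show -1.1 kcal/mol in the median for that change, eight of ten between -1.8 kcal/mol and +0.1 kcal/mol: this step lies inside that span. What to allow for on a next step of this class computed alike: 1.2 kcal/mol around the barrier at B3LYP-D3(BJ)/def2-SVP with the class's median added, as in eight of ten or more of these steps. For this step too the sum came within the allowance: 26.9 kcal/mol, 0.0 kcal/mol from its barrier at B3LYP-D3(BJ)/def2-TZVP; with nothing added the two barriers lie 1.1 kcal/mol apart; this step is one of the 177 steps counted.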